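`C#[C:5][C:3](=O)O.C=[C:1]=[C:7](C)C`

Propiolic acid carries a carboxylic acid group at C3, with a carbonyl oxygen and a hydroxyl group on that carbon. C3 is joined through C3-C5 to a terminal alkyne, and C5 is the inner carbon of its triple bond. The allene has a central carbon, C1, with a methylene end on one side. On the other side stands C7, which bears two methyl groups. As drawn, the reaction is `C#[C:5][C:3](=O)O.C=[C:1]=[C:7](C)C>>C#[C:5][C:1](=C)[C:7](C)(C)[C:3](=O)O`. Steps of two public data sets, computed anew, with the same pattern of forming, breaking and order-changing bonds between the same elements make up its class.

Which atoms react? In the acid they are C3 and C5, the two ends of the single bond between the carboxyl carbon and the alkyne. In the allene they are C1 and C7, the two ends of one of its double bonds. The other double bond, to the methylene end, stands unchanged in the product as drawn. The hydrogens also stay in place: the hydroxyl group keeps its hydrogen, and the alkyne keeps its terminal hydrogen.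

Which bonds change? C3-C5 breaks, and two new bonds form, C7-C3 and C1-C5. C7-C1 drops to a single bond.

How are the reacting atoms linked at the saddle point? They form a ring of four atoms there, C1, C5, C3 and C7, with C1-C5, C3-C5, C7-C3 and C7-C1 as its four sides.

What is new in the product? C7 now bears the carboxylic acid group beside its two methyl groups, which makes it a quaternary carbon. C1 now bears the alkyne and remains the inner carbon of the methylene double bond.

Gas phase, electronic energies, barriers from the separated molecules; the geometries come from B3LYP-D3(BJ)/def2-SVP. Between M06-2X/def2-TZVP and ωB97M-V/def2-TZVP this step's barrier moves by -0.9 kcal/mol: from 72.1 kcal/mol to 71.2 kcal/mol. In its class, 189 steps computed alike, the same change comes to +0.1 kcal/mol in the median and to between -1.0 kcal/mol and +1.5 kcal/mol in eight of ten: this step lies inside that span. The class's median move, +0.1 kcal/mol, is small: what counts on a next step of this class computed alike is the allowance: the barrier at M06-2X/def2-TZVP with the median added came within 1.4 kcal/mol of the barrier at ωB97M-V/def2-TZVP in eight of ten or more of these steps. For this step too the sum came within the allowance: 72.2 kcal/mol, 1.0 kcal/mol from its barrier at ωB97M-V/def2-TZVP; with nothing added the two barriers lie 0.9 kcal/mol apart; this step is itself among the 189 steps counted.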